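How high is the barrier when this molecule changes shape? Start with the drawing.

`O=S(=O)(C)[N:8]([C@@H:5]1[CH2:7][CH2:3][C@@H:1]([NH:6]c2ncc(C#N)cc2)[CH2:2][CH2:4]1)c1ccc(cc1)-c1cn(nc1)C`

The part that moves is the saturated carbon ring C5-C4-C2-C1-C3-C7. The step is a cyclohexane ring moving out of its chair. On C5 sits N8, which carries a methanesulfonyl group and a phenyl ring, and that phenyl ring bears a methylpyrazole opposite the nitrogen. On C1 sits N6, an amine nitrogen with one hydrogen, joined to a pyridine ring that bears a nitrile. The remaining ring carbons, C4, C2, C3 and C7, carry only hydrogens. The energies and coordinates were produced by a neural network potential, OrbMol v2. The drawing leaves several questions open. Which way do N8 and N6 point from the ring at the start? What form does the ring reach? How much does its pucker change on the way? How far above the start does the step end? The chair is the one in which N8 on C5 is equatorial and N6 on C1 is equatorial. The ring starts as a chair and ends as a boat-like form. The potential was built to copy ωB97M-V/def2-TZVPD. In the chair the total pucker of the ring is 0.58 Å, at the saddle point 0.59 Å, in the boat-like form 0.70 Å. The measure is gas-phase electronic energy, from the starting form. The ring makes a climb of 9.8 kcal/mol to the saddle point. One starting conformer lies behind the barrier. The step ends 8.4 kcal/mol above its start. The boat-like form then faces a barrier of 1.4 kcal/mol for the way back. Other ways out of this chair, and the other chair, were not computed.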